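Let us put the whole thing on the board: `C[C:4](Cl)=[CH2:9].O=[N+]([O-])c1ccc([C:2](=[O:8])[O:6][OH:7])cc1>>C[C@:4]1(Cl)[CH2:9][O:7]1.O=[N+]([O-])c1ccc([C:2]([OH:8])=[O:6])cc1`. Partner A is `[CH2:9]=[C:4](C)Cl`, which bears C4 and C9, and partner B is `[O:8]=[C:2]([O:6][OH:7])c1ccc([N+](=O)[O-])cc1`, which bears C2, O6, O7, O8 and H7. Look first at what sits on the reacting atoms. C4 carries a chlorine and a methyl group, and C9 is the methylene end of the double bond. In partner B, O7 holds H7 and is joined to O6, and O6 sits on C2, the carbonyl carbon, which also bears O8 and a benzene ring with a nitro group.

As drawn, from left to right, this step is an epoxidation of an alkene by a peracid (the Prilezhaev reaction).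

Now we read the two sides against each other. C9-O7, C4-O7 and H7-O8 form, while O7-O6 and O7-H7 break. One product on the right holds a three-membered ring, and the other is the carboxylic acid, with the former H7 now on O8. That leaves us with several open questions. Does O7 reach C9 and C4 evenly, or does one bond run ahead? Does the oxygen-oxygen bond give way along with the transfer of H7? Which partner gives up electrons, and what does all this cost?

Let us go to the saddle point. The optimised structure has C9-O7 at 1.97 Å and C4-O7 at 2.27 Å and H7-O8 at 1.64 Å and O7-H7 at 1.01 Å and O7-O6 at 1.83 Å at the transition state. Before we go on, a word on conventions: charges are IAO charges and bond orders are Wiberg bond orders in the IAO basis, at B3LYP-D3(BJ)/def2-SVP. Starting with the two new bonds to O7, the bond order of C4-O7 at the transition state, 0.20, is smaller than that of C9-O7, 0.37. C9-O7 has made 40% of its change in bond order at the transition state, and C4-O7 has made 20% of its change in bond order. As for the sequence, along the path C9-O7 changes before C4-O7. Turning to the oxygen-oxygen bond, O7-O6 has made 48% of its change in bond order at the transition state, and along the path O7-O6 changes before O7-H7. For the hydrogen, along the path H7-O8 and O7-H7 change together. Over the whole step, along the path the bonds change in one stage, and on average the several forming and breaking bonds stand at 26% of their change in bond order at the transition state. Where does that place the saddle point? This is an early transition state.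

Now the electrons. Partner A has given up 0.35 e of charge at the transition state, and partner B has taken up 0.35 e of charge at the transition state. Looking at the frontier orbitals, the gap from the HOMO of partner A to the LUMO of partner B at B3LYP-D3(BJ)/def2-SVP, 3.6 eV, is smaller than the gap from the HOMO of partner B to the LUMO of partner A at B3LYP-D3(BJ)/def2-SVP, 8.1 eV.

How high is the climb? The level is ωB97X-D/def2-SVP//B3LYP-D3(BJ)/def2-SVP in the gas phase, the energies are given in electronic energy and a barrier is counted from the complex of the two partners, unless something else is named. For this step the calculation gives a barrier of 27.3 kcal/mol at ωB97X-D/def2-SVP//B3LYP-D3(BJ)/def2-SVP in the gas phase, in electronic energy, above the complex of the two partners. What does it take to bend each partner into shape? The 1.9 kcal/mol of electronic energy to distort partner A, the 26.9 kcal/mol of electronic energy to distort partner B and the electronic interaction energy of -16.9 kcal/mol between them add up to the barrier of 11.9 kcal/mol in electronic energy above the separated molecules at B3LYP-D3(BJ)/def2-SVP in the gas phase. And where does the step end? With both products formed, we arrive at a -64.6 kcal/mol reaction energy at ωB97X-D/def2-SVP//B3LYP-D3(BJ)/def2-SVP in the gas phase, in electronic energy, between the minima at the two ends of the path.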